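`C[Si:8]Cl.C[SiH:2](C)c1cccc(C(F)(F)F)c1`

Two bonds to make, Si8-Si2 and Si8-H2, and one to break, Si2-H2, in `C[Si:8]Cl.C[SiH:2](C)c1cccc(C(F)(F)F)c1>>C[Si@H:8](Cl)[Si:2](C)(C)c1cccc(C(F)(F)F)c1`. The step drawn here, read from left to right, is an insertion of a silylene into the Si-H bond of a hydrosilane. The silylene in this step bears a chlorine atom on its silicon. Partner A is `C[Si:8]Cl`, which bears Si8, and partner B is `C[SiH:2](C)c1cccc(C(F)(F)F)c1`, which bears Si2 and H2.

Reading the drawing: Si8 carries a methyl group and the chlorine atom, with nothing else attached. Si2 carries two methyl groups, H2 and a benzene ring, and that ring has a trifluoromethyl group meta to Si2. In the product, Si8 holds four substituents: the methyl group, the chlorine atom, the former H2 and the whole unit built on Si2. Si2 keeps its two methyl groups and its ring, and Si8 takes the place of H2 there. Both new bonds end on Si8, and H2 is the atom that changes partners.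

Questions for later me. Is there an intermediate between the two ends? What does the transition state look like? Which partner gives electrons to which? What does it cost to bend each partner into shape? How high is the barrier, and where does the step end?

The path comes first: the path has a single stage. The saddle point on it has Si8-Si2 at 2.44 Å and Si8-H2 at 1.66 Å and Si2-H2 at 1.74 Å at the transition state. Now set those beside the ends of the path. The product end has Si8-Si2 measuring 2.35 Å at the product end of the path and Si8-H2 measuring 1.49 Å. The reactant end has Si2-H2 measuring 1.55 Å at the reactant end of the path.

What motion carries the system across? The saddle point has a single imaginary frequency of 259i cm-1, and Si2-H2 makes up 73% of the stretching of the three forming and breaking bonds in the imaginary mode.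

Before going on to bond changes, a definition for these notes: by bond order is meant the Wiberg bond order in the IAO basis, by charge the IAO charge, at B3LYP-D3(BJ)/def2-SVP. How far has each bond come? Si8-Si2 stands at 59% of its change in bond order at the transition state, Si8-H2 stands at 51% of its change in bond order, and Si2-H2 stands at 49% of its change in bond order. On average the three forming and breaking bonds stand at 53% of their change in bond order, and this is a central transition state.

Now the direction of electron flow. Among the frontier orbitals, the gap from the HOMO of partner B to the LUMO of partner A at B3LYP-D3(BJ)/def2-SVP, 4.7 eV, is smaller than the gap from the HOMO of partner A to the LUMO of partner B at B3LYP-D3(BJ)/def2-SVP, 5.3 eV. The charges on the two fragments give the same question a direct answer: partner B has given up 0.15 e of charge at the transition state, and partner A has taken up 0.15 e of charge at the transition state. And the hydrogen in transit? The path has a charge of -0.17 e on H2 at the reactant end of the path and a charge of -0.08 e on H2 at the transition state.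

Energies next, and one convention for all of them: unless the sentence names something else, read every energy as electronic energy at ωB97M-V/def2-TZVP on geometries from B3LYP-D3(BJ)/def2-SVP in the gas phase and every barrier as measured from the complex of the two partners. Which partner pays for the bending? Here the electronic distortion energy of partner A at B3LYP-D3(BJ)/def2-SVP in the gas phase, 1.6 kcal/mol, is smaller than that of partner B, 23.8 kcal/mol. The two bent partners meet with an electronic interaction energy of -25.1 kcal/mol between the two distorted partners at the transition state at B3LYP-D3(BJ)/def2-SVP in the gas phase.

How high is the climb from the complex? The calculation gives a 10.0 kcal/mol barrier in electronic energy above the complex of the two partners at ωB97M-V/def2-TZVP//B3LYP-D3(BJ)/def2-SVP in the gas phase. Where does the step end? Past the saddle point comes the product, with a -35.0 kcal/mol reaction energy in electronic energy between the minima at the two ends of the path at ωB97M-V/def2-TZVP//B3LYP-D3(BJ)/def2-SVP in the gas phase.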